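What sits on the reacting atoms? The drawing answers that before any energy is needed: `CC(=O)/[CH:4]=[N+:3](/C)[O-:9].CC(=O)OC[C:7]#[C:6]C>>CC(=O)OC[C:7]1=[C:6](C)[C@H:4](C(C)=O)[N:3](C)[O:9]1`. On the left, C4 carries a hydrogen and an acetyl group and is double-bonded to N3. N3 carries a methyl group and the formal positive charge, and O9, bonded to N3, carries the formal negative charge. In the other molecule a triple bond joins C6, which carries a methyl group, to C7, which carries the acetoxymethyl group.

What must change? C4-C6 forms and O9-C7 forms, and a ring of C4, N3, O9, C7 and C6 closes. C4-N3 drops to a single bond, and C6-C7 ends as a double bond. The step drawn here, read from left to right, is a 1,3-dipolar cycloaddition of a nitrone to an alkyne.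

What could the structures alone suggest about the energy? The forecaster reasoned that the acetyl group on C4 would draw electron density from the dipole, with the filled alkyne orbital donating into it. The forecaster argued that conjugation of that group would be partly lost as C4 pyramidalized, at some cost in energy. The forecaster judged that the alkyne would have to bend at both of its reacting carbons, which would raise the distortion cost. The reaction energy should reflect a triple bond and a dipole turning into two new single bonds plus a ring double bond.

How high is the barrier, then, and counted from what? What follows is electronic energy at ωB97M-V/def2-TZVP on geometries from B3LYP-D3(BJ)/def2-SVP in the gas phase, with each barrier counted from the separated molecules, wherever nothing else is named. The calculation gives a barrier of 10.7 kcal/mol at ωB97M-V/def2-TZVP//B3LYP-D3(BJ)/def2-SVP in the gas phase, in electronic energy, above the separated molecules. The blind forecast of 17.0 kcal/mol for the barrier in electronic energy above the separated molecules at ωB97M-V/def2-TZVP//B3LYP-D3(BJ)/def2-SVP in the gas phase was 6.3 kcal/mol too high.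

Where else can the count start? The two partners also form a complex, a minimum at the reactant end of the path. That second zero yields a barrier of 20.6 kcal/mol at ωB97M-V/def2-TZVP//B3LYP-D3(BJ)/def2-SVP in the gas phase, in electronic energy, above the complex of the two partners. How far apart do the two zeros lie at the level of the geometries? Counted from the complex of the two partners the barrier in electronic energy at B3LYP-D3(BJ)/def2-SVP in the gas phase is 13.9 kcal/mol higher than counted from the separated molecules. One caution: in a basis of this size each partner borrows the other's basis functions once the two are close, which lowers the complex and the transition state by a few kcal/mol against the separated molecules (basis-set superposition).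

How much of the answer hangs on the level of theory? A sceptic wants every level on the same structures. Keeping the structures of the saddle point and of the minima on both sides as B3LYP-D3(BJ)/def2-SVP gave them, the barrier in electronic energy above the separated molecules in the gas phase is 6.0 kcal/mol at B3LYP-D3(BJ)/def2-SVP, 10.1 kcal/mol at M06-2X/6-311+G(d,p), 14.4 kcal/mol at ωB97X-D/def2-TZVP and 10.7 kcal/mol at ωB97M-V/def2-TZVP. And how far does each move from the level of the geometries? With B3LYP-D3(BJ)/def2-SVP as the reference, M06-2X/6-311+G(d,p)//B3LYP-D3(BJ)/def2-SVP gives a barrier, counted from the separated molecules, that is 4.1 kcal/mol higher, in electronic energy in the gas phase. Likewise, with B3LYP-D3(BJ)/def2-SVP as the reference, ωB97X-D/def2-TZVP//B3LYP-D3(BJ)/def2-SVP gives a barrier, counted from the separated molecules, that is 8.4 kcal/mol higher, in electronic energy in the gas phase.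

Where does the step lead? The path shows a -33.7 kcal/mol reaction energy at B3LYP-D3(BJ)/def2-SVP in the gas phase, in electronic energy, between the minima at the two ends of the path. The step has a -40.3 kcal/mol reaction energy at ωB97M-V/def2-TZVP//B3LYP-D3(BJ)/def2-SVP in the gas phase, in electronic energy, between the minima at the two ends of the path. It also carries a -51.2 kcal/mol reaction energy at ωB97M-V/def2-TZVP//B3LYP-D3(BJ)/def2-SVP in the gas phase, in electronic energy, between the separate, relaxed molecules of the two sides. The blind forecast of -42.0 kcal/mol for the reaction energy in electronic energy between the separate, relaxed molecules of the two sides at ωB97M-V/def2-TZVP//B3LYP-D3(BJ)/def2-SVP in the gas phase was 9.2 kcal/mol too high.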